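`O=[N+]([O-])c1ccc([C:7](=[O:4])[SiH3:6])cc1`

Look at C7 in the reactant and count what sits on it. You find a double bond to O4, a silyl group bound through Si6, whose silicon carries three hydrogens, and a benzene ring. That ring has a nitro group at the position opposite C7. So the oxygen and the silicon are both neighbours of the same carbon, and they are two bonds apart through C7.

Here is the reaction as drawn: `O=[N+]([O-])c1ccc([C:7](=[O:4])[SiH3:6])cc1>>O=[N+]([O-])c1ccc([C:7][O:4][SiH3:6])cc1`.

What changes between the two sides? Read it off the drawing. Si6-C7 breaks and Si6-O4 forms. C7-O4 drops to a single bond, and O4 now stands between C7 and Si6. On the right, C7 keeps just two neighbours, the ring and O4. The ring and the nitro group are drawn alike on both sides.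

The step drawn here, read from left to right, is a 1,2-shift of silicon from carbon to oxygen in an acylsilane.

The saddle point and the minima on both sides were optimised at B3LYP-D3(BJ)/def2-SVP. Every other level you meet today is a single point on those structures. Two questions are open. How high is the barrier, and how far does that number differ from one level to the next?

Let us fix the convention: what follows is electronic energy at B3LYP-D3(BJ)/def2-SVP in the gas phase wherever nothing else is named, with each barrier counted from the reactant at its lowest located minimum.

So how high is it? The calculation gives a barrier of 36.1 kcal/mol in electronic energy above the reactant at its lowest located minimum at B3LYP-D3(BJ)/def2-SVP in the gas phase. And what separates the two sides? Here you read a 32.9 kcal/mol reaction energy in electronic energy between the separate, relaxed molecules of the two sides at B3LYP-D3(BJ)/def2-SVP in the gas phase.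

Now go through the other levels one at a time. Begin with the level whose name opens the same way, with another basis set behind it. For the saddle point you get a barrier of 32.6 kcal/mol in electronic energy above the reactant at its lowest located minimum at B3LYP/6-31G(d)//B3LYP-D3(BJ)/def2-SVP in the gas phase. The two sides stand at a 30.4 kcal/mol reaction energy in electronic energy between the separate, relaxed molecules of the two sides at B3LYP/6-31G(d)//B3LYP-D3(BJ)/def2-SVP in the gas phase. What is the shift? Going from B3LYP-D3(BJ)/def2-SVP to B3LYP/6-31G(d)//B3LYP-D3(BJ)/def2-SVP, in electronic energy in the gas phase, lowers the barrier, counted from the reactant at its lowest located minimum, by 3.5 kcal/mol.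

Next, keep the basis set of the geometry's own level and change the functional. The step now comes out with a barrier of 35.9 kcal/mol in electronic energy above the reactant at its lowest located minimum at PBE0-D3(BJ)/def2-SVP//B3LYP-D3(BJ)/def2-SVP in the gas phase. For the two sides you have a 35.1 kcal/mol reaction energy in electronic energy between the separate, relaxed molecules of the two sides at PBE0-D3(BJ)/def2-SVP//B3LYP-D3(BJ)/def2-SVP in the gas phase. And the shift? Going from B3LYP-D3(BJ)/def2-SVP to PBE0-D3(BJ)/def2-SVP//B3LYP-D3(BJ)/def2-SVP, in electronic energy in the gas phase, moves the barrier, counted from the reactant at its lowest located minimum, by 0.2 kcal/mol, which counts as about the same.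

Two levels remain, each with another functional and another basis set. Take the first of them. Its barrier is a barrier of 36.2 kcal/mol in electronic energy above the reactant at its lowest located minimum at ωB97X-D/6-311+G(d,p)//B3LYP-D3(BJ)/def2-SVP in the gas phase. Its figure for the two sides is a 32.2 kcal/mol reaction energy in electronic energy between the separate, relaxed molecules of the two sides at ωB97X-D/6-311+G(d,p)//B3LYP-D3(BJ)/def2-SVP in the gas phase. Going from B3LYP-D3(BJ)/def2-SVP to ωB97X-D/6-311+G(d,p)//B3LYP-D3(BJ)/def2-SVP, in electronic energy in the gas phase, moves the barrier, counted from the reactant at its lowest located minimum, by 0.1 kcal/mol, which counts as about the same.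

What does the final level say? The saddle point lies at a barrier of 29.4 kcal/mol in electronic energy above the reactant at its lowest located minimum at ωB97M-V/def2-TZVP//B3LYP-D3(BJ)/def2-SVP in the gas phase. Across the step you find a 26.3 kcal/mol reaction energy in electronic energy between the separate, relaxed molecules of the two sides at ωB97M-V/def2-TZVP//B3LYP-D3(BJ)/def2-SVP in the gas phase. Going from B3LYP-D3(BJ)/def2-SVP to ωB97M-V/def2-TZVP//B3LYP-D3(BJ)/def2-SVP, in electronic energy in the gas phase, lowers the barrier, counted from the reactant at its lowest located minimum, by 6.7 kcal/mol.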